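`C[C:9](=[O:7])[N:2](c1ccncc1)[SiH3:6]>>C/[C:9]([O:7][SiH3:6])=[N:2]\c1ccncc1`

`CC[N:2]([SiH3:6])[C:9](C)=[O:7]>>CC/[N:2]=[C:9](\C)[O:7][SiH3:6]`

The two reactions drawn here belong to one class: read from left to right, each is a 1,3-shift of a silyl group from nitrogen to oxygen.

The 4-pyridyl member and the ethyl member share one reacting core. In each reactant, a silyl group on Si6 is bonded to the amide nitrogen N2, and N2 is bonded to the carbonyl carbon C9, which also bears a methyl group and the carbonyl oxygen O7. Each molecule is an acetamide with a silyl group on its nitrogen, and all species as drawn are neutral. In both reactions Si6-O7 forms and Si6-N2 breaks. In the drawn structures, C9-O7 drops to a single bond and N2-C9 rises to a double bond.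

The one group that is changed is the remaining substituent on N2. The 4-pyridyl member has a ring carbon attached there, and the ethyl member has a methylene carbon. This group therefore sits directly on a reacting atom. The pyridine ring has six atoms, and its ring nitrogen stands opposite the point of attachment. The products are silyl imidates, with the silyl group on O7 and the changed group still on N2.

Which barrier is the lower is said only for gaps over 1.0 kcal/mol; for either member a barrier is the height above the reactant at its lowest located minimum; the kind of energy and the medium stay the same throughout: electronic energy, in the gas phase; each structure is the one optimised at B3LYP-D3(BJ)/def2-SVP, whatever the level of its energy.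

The 4-pyridyl member comes to a barrier of 11.6 kcal/mol at B3LYP-D3(BJ)/def2-SVP, the ethyl member to one of 13.6 kcal/mol; between the two lies a gap of 2.0 kcal/mol, the 4-pyridyl member being the lower.

The barriers at ωB97M-V/def2-TZVP are 10.2 kcal/mol for the 4-pyridyl member and 11.3 kcal/mol for the ethyl member; between the two lies a gap of 1.1 kcal/mol, the 4-pyridyl member being the lower.

From B3LYP-D3(BJ)/def2-SVP to ωB97M-V/def2-TZVP the 4-pyridyl member's barrier moves by -1.4 kcal/mol and the ethyl member's by -2.3 kcal/mol; the ethyl member's barrier less the 4-pyridyl member's makes a gap of +2.0 kcal/mol before the change and of +1.1 kcal/mol after, a move of 0.9 kcal/mol.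

Across 244 counted pairs of 171 reactions in this class, by size, the median move is 2.1 kcal/mol for a barrier and 0.4 kcal/mol for a gap, and eight gaps of ten move by 0.8 kcal/mol or less; the order that is called at B3LYP-D3(BJ)/def2-SVP, in 162 pairs, stands at ωB97M-V/def2-TZVP in 134, is turned round in none and is too close to call in 28; this pair is among those counted.

For a further pair of this class, the estimate of the gap at ωB97M-V/def2-TZVP is the gap at B3LYP-D3(BJ)/def2-SVP, to within 0.8 kcal/mol in eight cases of ten; a single barrier is another matter: its median move, 2.1 kcal/mol, is at least twice the gap's, 0.4 kcal/mol; the 0.8 kcal/mol comes from the spread of the gaps' moves and says nothing of the error of either level.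

Worked on this pair: a move of 0.9 kcal/mol, beyond the allowance of 0.8 kcal/mol; and the order stands: the lower barrier is the 4-pyridyl member's at B3LYP-D3(BJ)/def2-SVP and at ωB97M-V/def2-TZVP.

How often such an estimate holds was counted on some computed cases of the class; for further cases it may hold less often.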